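In `Cl[C:6]#[N+:7][O-:4].CN(C)C(=O)[C:1]#[N:5]>>CN(C)C(=O)[c:1]1[o:4][n:7][c:6](Cl)[n:5]1`, the bonds that have to be made are C6-N5 and O4-C1, and the bonds that have to give up order are N7-O4, C6-N7 and N5-C1. The step drawn here, read from left to right, is a 1,3-dipolar cycloaddition of a nitrile oxide to a nitrile. The nitrile oxide is `Cl[C:6]#[N+:7][O-:4]`. Its chain of three reacting atoms runs from O4 through N7 to C6. O4 carries the formal negative charge and N7 the formal positive charge. N7 is joined to C6 by a triple bond, and C6 bears one chlorine atom as its only substituent. The nitrile is `CN(C)C(=O)[C:1]#[N:5]`. Its triple bond joins C1 to the terminal nitrogen N5. C1 bears the carbonyl carbon of a dimethylamide group, whose nitrogen carries two methyl groups; none of the bonds of this group is among those that change. The carbon end of the nitrile oxide, C6, forms its new bond to the nitrogen end of the nitrile, N5, and the oxygen end, O4, forms its new bond to the nitrile carbon, C1. At the saddle point the reacting atoms C1, N5, C6, N7 and O4 form a ring of five atoms. C6-N7 drops to a double bond, and N5-C1 drops to a double bond. N7-O4 is drawn as a single bond on both sides of the arrow. The product `CN(C)C(=O)[c:1]1[n:5][c:6](Cl)[n:7][o:4]1` has a new five-membered oxadiazole ring and no formal charges; in it C6 bears the chlorine atom and C1 bears the dimethylamide group. Counted from the separated molecules: electronic energies, gas phase, geometries from B3LYP-D3(BJ)/def2-SVP throughout. -5.2 kcal/mol: by so much this step's barrier moves from B3LYP/def2-SVP, 10.3 kcal/mol, to B3LYP-D3(BJ)/def2-SVP, 5.1 kcal/mol. That move has a median of -4.9 kcal/mol in its class (63 steps computed alike) and runs from -5.7 kcal/mol to -4.2 kcal/mol in eight of ten: this step lies inside that span. Add the class's median to a barrier at B3LYP/def2-SVP: in eight of ten or more of these steps the sum lay within 0.8 kcal/mol of the barrier at B3LYP-D3(BJ)/def2-SVP; on a next step of the class allow for as much. On this step itself 10.3 kcal/mol with the median added gives 5.4 kcal/mol, 0.3 kcal/mol from the 5.1 kcal/mol at B3LYP-D3(BJ)/def2-SVP: within that allowance; without the median added the miss is 5.2 kcal/mol; this step is one of the 63 steps counted.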